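`C=CC[N+:2](=[CH2:8])[O-:3].Fc1ccc([C:1]#[CH:5])cc1`

The ring in which the bonds change has five atoms: C8, N2 and O3 come from `C=CC[N+:2](=[CH2:8])[O-:3]`, and C1 and C5 come from `Fc1ccc([C:1]#[CH:5])cc1`. N2 carries a positive formal charge, O3 on it carries a negative one, and N2 is double-bonded to the methylene carbon C8. The allyl group on N2 stands outside the ring. C1 and C5 are joined by a triple bond; C1 bears the fluorophenyl ring and C5 bears one hydrogen.

The two ends of the three-atom unit are C8 and O3, and each of them has to take one carbon of the triple bond. There are two ways round. On the substituted carbon at oxygen path, drawn as `C=CC[N+:2](=[CH2:8])[O-:3].Fc1ccc([C:1]#[CH:5])cc1>>C=CC[N:2]1[CH2:8][CH:5]=[C:1](c2ccc(F)cc2)[O:3]1`, C8-C5 forms and O3-C1 forms, and the product is `C=CCN1CC=C(c2ccc(F)cc2)O1`. On the substituted carbon at carbon path, drawn as `C=CC[N+:2](=[CH2:8])[O-:3].Fc1ccc([C:1]#[CH:5])cc1>>C=CC[N:2]1[CH2:8][C:1](c2ccc(F)cc2)=[CH:5][O:3]1`, C8-C1 forms and O3-C5 forms, and the product is `C=CC[N:2]1[CH2:8][C:1](c2ccc(F)cc2)=[CH:5][O:3]1`. Each path makes two new bonds. On each, C8-N2 drops to a single bond and the triple bond between C1 and C5 ends as a double bond. Both products hold a five-membered ring with N2 bonded to O3. In one, the fluorophenyl ring stands on the ring carbon bonded to O3; in the other, it stands on the ring carbon bonded to C8.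

That leaves several open questions. What do the two transition states look like? How high is each barrier from the shared starting point? Do the two barriers stand far enough apart to name a winner?

Take the transition states to begin with. For reading them, the bond orders are of Wiberg's kind, in the IAO basis and the charges are IAO charges, at B3LYP-D3(BJ)/def2-SVP. Where along each path does the transition state stand? The transition state is early in both paths.

The heights come next. What follows is electronic energy at ωB97M-V/def2-TZVP on geometries from B3LYP-D3(BJ)/def2-SVP in the gas phase, with each barrier counted from the separated molecules, wherever nothing else is named. Set side by side, the barrier in electronic energy above the separated molecules at ωB97M-V/def2-TZVP//B3LYP-D3(BJ)/def2-SVP in the gas phase on the substituted carbon at carbon path, 12.9 kcal/mol, and that on the substituted carbon at oxygen path, 12.6 kcal/mol, are about the same. As for the gap, the barrier in electronic energy above the separated molecules at ωB97M-V/def2-TZVP//B3LYP-D3(BJ)/def2-SVP in the gas phase of the substituted carbon at oxygen path and that of the substituted carbon at carbon path lie 0.3 kcal/mol apart, which counts as about the same. For the verdict, the substituted carbon at oxygen path and the substituted carbon at carbon path lie too close to name a winner.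

What tells the two transition states apart? The two paths are about the same in the mean share of their change in bond order that the two forming bonds have made and the charge on C8, all at the transition state. The next thing to read is the balance between the two new bonds on each path. Do they keep pace with each other? The synchronicity at the transition state of the substituted carbon at oxygen path, 0.81, is smaller than that at the transition state of the substituted carbon at carbon path, 0.99. On the substituted carbon at carbon path, which of the new bonds has come further? C8-C1 and O3-C5 are about equally far along at the transition state of the substituted carbon at carbon path.

The charges give a second contrast. What charge does each path put on O3, on C5 and on C1, the carbon with the fluorophenyl ring? The calculation places -0.44 e on O3 at the transition state of the substituted carbon at oxygen path, -0.26 e on C5 and 0.02 e on C1. Across the fork, the charges are -0.42 e on O3 at the transition state of the substituted carbon at carbon path, -0.15 e on C5 and -0.10 e on C1.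

One question remains at the far end of each path: how do the two products compare? The reaction energy in electronic energy between the separate, relaxed molecules of the two sides at ωB97M-V/def2-TZVP//B3LYP-D3(BJ)/def2-SVP in the gas phase on the substituted carbon at oxygen path, -52.4 kcal/mol, is lower than that on the substituted carbon at carbon path, -50.5 kcal/mol. For the same two transition states, the barrier in electronic energy above the separated molecules at B3LYP-D3(BJ)/def2-SVP in the gas phase on the substituted carbon at oxygen path, 7.1 kcal/mol, is lower than that on the substituted carbon at carbon path, 8.3 kcal/mol.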